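Of the two new carbon-carbon bonds on this board, which one has the path committed to by the time it crosses the saddle point? We draw the step as it stands: `O=[C:8]=[C:1](F)F.CC[C:4]#[C:7]C(=O)OC>>CC[C:4]1=[C:7](C(=O)OC)[C:8](=O)[C:1]1(F)F`. As drawn, from left to right, this step is a [2+2] cycloaddition of a ketene with an alkyne to a cyclobutenone. Partner A is `O=[C:8]=[C:1](F)F`, which bears C1 and C8, and partner B is `CC[C:4]#[C:7]C(=O)OC`, which bears C4 and C7.

Let us read the atoms. C8 is the central carbon of partner A, doubly bonded to oxygen on one side and to C1 on the other, and C1 carries two fluorine atoms. In partner B, C4 carries an ethyl group and C7 carries the methyl ester group, with a triple bond between them. Two bonds form: C1-C4 and C8-C7. C1-C8 drops to a single bond, and C7-C4 drops to a double bond. The product holds a four-membered ring.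

That leaves us three things to ask. Do the two new bonds grow in step, or does one of them run ahead? Which partner gives electrons as they grow? And how high is the crossing?

We start with the geometry. The optimised structure has C1-C4 at 2.82 Å and C8-C7 at 1.99 Å at the transition state. At the other end of the path we find C1-C4 measuring 1.53 Å at the product end of the path and C8-C7 measuring 1.50 Å.

Lengths are one measure, and we want a second. Bond orders are Wiberg bond orders in the IAO basis and charges are IAO charges, at B3LYP-D3(BJ)/def2-SVP. The new bonds stand at a bond order of 0.08 for C1-C4 at the transition state and a bond order of 0.32 for C8-C7. C1-C4 stands at 8% of its change in bond order, and C8-C7 stands at 32% of its change in bond order. The old bonds stand at a bond order of 1.48 for C1-C8 and a bond order of 2.38 for C7-C4.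

Now the sequence along the path. Along the path C8-C7 changes before C1-C4. The path runs in two stages through a single transition state, with no minimum between them. The saddle point is early. What moves as the system crosses? The optimised saddle point has a single imaginary frequency of 307i cm-1, and of the stretching of the two forming bonds in the imaginary mode, C8-C7 makes up 96%.

Now the electrons. The new bond C8-C7 joins the central carbon of partner A to the ester-bearing carbon of partner B. Which way does charge run across it? The gap from the HOMO of partner B to the LUMO of partner A at B3LYP-D3(BJ)/def2-SVP, 4.6 eV, is smaller than the gap from the HOMO of partner A to the LUMO of partner B at B3LYP-D3(BJ)/def2-SVP, 5.6 eV. In the calculation, partner B has given up 0.21 e of charge at the transition state.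

That leaves the energy: how high is the crossing, and where does the step end? Unless the sentence names something else, read every energy as free energy (low modes after Grimme, 1 M) at B3LYP-D3(BJ)/def2-TZVP on geometries from B3LYP-D3(BJ)/def2-SVP in the gas phase and every barrier as measured from the complex of the two partners. For the climb, the calculation gives a barrier of 9.3 kcal/mol in free energy (low modes after Grimme, 1 M) above the complex of the two partners at B3LYP-D3(BJ)/def2-TZVP//B3LYP-D3(BJ)/def2-SVP in the gas phase. For the whole step, we have a reaction energy that comes to -59.6 kcal/mol in free energy (low modes after Grimme, 1 M) between the minima at the two ends of the path at B3LYP-D3(BJ)/def2-TZVP//B3LYP-D3(BJ)/def2-SVP in the gas phase.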